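`[CH-:9]=[NH2+:4].[H]/N=C(\N)[N:8](C)[C:7](=O)O`

Two bonds have to be made and one broken: C9-C7 forms, C9-N8 forms, and N8-C7 breaks. The carbon C9 belongs to `[CH-:9]=[NH2+:4]`, where it carries a formal negative charge and its neighbour N4 a formal positive one. The bond N8-C7 lies in `[H]/N=C(\N)[N:8](C)[C:7](=O)O`: N8 bears a methyl group and the amidine carbon, C7 is the carbon of the acid group.

What does the change amount to? C9 enters between N8 and C7, and the product `[H]/N=C(\N)[N:8](C)[CH:9]([C:7](=O)O)[NH2:4]` holds C9 as a carbon bonded to N8, C7, N4 and one hydrogen. In the drawn structures C9-N4 drops to a single bond and both formal charges are gone.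

What shape does the saddle point take? The reacting atoms C9, N8 and C7 form a ring of three atoms there. The saddle point and the minima on both sides were optimised at B3LYP-D3(BJ)/def2-SVP in the gas phase.

How high is the climb, and how does its height move when these geometries are evaluated at another level? For what comes next, energies are given in electronic energy at B3LYP-D3(BJ)/def2-SVP in the gas phase, unless something else is named, and a barrier is counted from the separated molecules.

What does the dispersion term contribute? The calculation gives this answer: at B3LYP-D3(BJ)/def2-SVP, in electronic energy, the D3(BJ) dispersion term lowers the barrier, counted from the separated molecules, by 6.3 kcal/mol.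

What does the change to the other level with its own basis set do? According to the calculation, going from B3LYP-D3(BJ)/def2-SVP to ωB97M-V/def2-TZVP//B3LYP-D3(BJ)/def2-SVP, in electronic energy in the gas phase, raises the barrier, counted from the separated molecules, by 3.9 kcal/mol.

Which heights stand behind these shifts? The calculation gives the following result: the barrier in electronic energy above the separated molecules in the gas phase, always with the saddle point and the minima on both sides as optimised at B3LYP-D3(BJ)/def2-SVP, comes to 30.7 kcal/mol at B3LYP-D3(BJ)/def2-SVP, 37.0 kcal/mol at B3LYP/def2-SVP and 34.6 kcal/mol at ωB97M-V/def2-TZVP.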